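`C=[C:6](/[N:2]=[CH:5]\C)[C:7](N)=O`

Two bonds carry this step: C7-N2 forms and C7-C6 breaks. Read off the drawing, the starting material `C=[C:6](/[N:2]=[CH:5]\C)[C:7](N)=O` has the amide carbon C7 attached to C6, the inner carbon of a terminal alkene, and that same C6 also bears the imine nitrogen N2. N2 is double-bonded to C5, which carries a methyl group. In the product `C=[C-:6]/[N+:2]([C:7](N)=O)=[CH:5]\C` the whole amide group has moved over by one atom, from C6 to its neighbour N2. The nitrogen now has an extra substituent and is drawn with a positive charge, while C6, left with only the alkene and N2, is drawn with a negative charge. So a neutral molecule turns into a species with separated formal charges, and nothing else in the skeleton is touched.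

C7 leaves one atom and lands on the atom next door, so at the saddle point the reacting atoms C6, N2 and C7 form a ring of three atoms. The saddle point and the minima on either side of it were optimised at B3LYP-D3(BJ)/def2-SVP in the gas phase; every other level here is a single point on those same structures.

As a bench chemist I have two plain questions. How high is the climb for such a shift of an amide group? And how much does the number move when the same structures are handed to another level?

A word on conventions before any energy: what follows is electronic energy at B3LYP-D3(BJ)/def2-SVP in the gas phase wherever nothing else is named, with each barrier counted from the minimum at the reactant end of the path.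

With the geometry's own method the calculation gives a barrier of 77.0 kcal/mol in electronic energy above the minimum at the reactant end of the path at B3LYP-D3(BJ)/def2-SVP in the gas phase. Next I take the levels one after another. Without the dispersion term the calculation gives a barrier of 76.0 kcal/mol in electronic energy above the minimum at the reactant end of the path at B3LYP/def2-SVP//B3LYP-D3(BJ)/def2-SVP in the gas phase. Moving to the next level in the series, the result is a barrier of 78.6 kcal/mol in electronic energy above the minimum at the reactant end of the path at M06-2X/def2-TZVP//B3LYP-D3(BJ)/def2-SVP in the gas phase. The final level in the series returns a barrier of 80.1 kcal/mol in electronic energy above the minimum at the reactant end of the path at ωB97M-V/def2-TZVP//B3LYP-D3(BJ)/def2-SVP in the gas phase.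

Now the energy of the step itself, in the same sequence. The starting method gives a 46.8 kcal/mol reaction energy in electronic energy between the minima at the two ends of the path at B3LYP-D3(BJ)/def2-SVP in the gas phase. Then comes a 46.8 kcal/mol reaction energy in electronic energy between the minima at the two ends of the path at B3LYP/def2-SVP//B3LYP-D3(BJ)/def2-SVP in the gas phase. The third value is a 48.9 kcal/mol reaction energy in electronic energy between the minima at the two ends of the path at M06-2X/def2-TZVP//B3LYP-D3(BJ)/def2-SVP in the gas phase. The fourth is a 49.7 kcal/mol reaction energy in electronic energy between the minima at the two ends of the path at ωB97M-V/def2-TZVP//B3LYP-D3(BJ)/def2-SVP in the gas phase.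

What remains is the size of each shift in the barrier against the level of the geometry. According to the calculation, going from B3LYP-D3(BJ)/def2-SVP to B3LYP/def2-SVP//B3LYP-D3(BJ)/def2-SVP, in electronic energy in the gas phase, moves the barrier, counted from the minimum at the reactant end of the path, by 1.0 kcal/mol, which counts as about the same. For the next level, going from B3LYP-D3(BJ)/def2-SVP to M06-2X/def2-TZVP//B3LYP-D3(BJ)/def2-SVP, in electronic energy in the gas phase, raises the barrier, counted from the minimum at the reactant end of the path, by 1.6 kcal/mol. Finally, going from B3LYP-D3(BJ)/def2-SVP to ωB97M-V/def2-TZVP//B3LYP-D3(BJ)/def2-SVP, in electronic energy in the gas phase, raises the barrier, counted from the minimum at the reactant end of the path, by 3.1 kcal/mol.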